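Exam question: trace the reaction `COc1ccc([C:1]#[N+:8][N-:6]C)cc1.OC[C:2]#[CH:9]>>COc1ccc(-[c:1]2[n:8][n:6](C)[cH:9][c:2]2CO)cc1` along its path, from the reactant end to the product end, and state where the transition state lies, how high the barrier is and how the new bonds change.

Answer. At the reactant end stand two separate molecules, `C[N-][N+]#Cc1ccc(OC)cc1` and `C#CCO`. The step drawn here, read from left to right, is a 1,3-dipolar cycloaddition of a nitrile imine to an alkyne.

In the nitrile imine, C1 carries the aromatic ring with its methoxy group in the para position and is drawn with a triple bond to N8. N8 bears the positive formal charge and is bonded to N6. N6 bears the negative formal charge and a methyl group. In the alkyne, C2 carries the hydroxymethyl group and is drawn with a triple bond to C9, the terminal carbon with its hydrogen.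

The product as drawn holds a five-membered ring with two neighbouring nitrogen atoms. Reading round that ring gives C1, N8, N6, C9 and C2 in turn. Two bonds form: C1-C2 and N6-C9. The new bond C1-C2 joins the carbon with the aromatic ring to the carbon with the hydroxymethyl group. The new bond N6-C9 joins the methylated nitrogen to the terminal carbon.

Two conventions apply from here on. Unless something else is named, an energy here is an electronic energy at B3LYP-D3(BJ)/def2-SVP in the gas phase, and a barrier is counted from the complex of the two partners. Charges are IAO charges and bond orders are Wiberg bond orders in the IAO basis.

Where does the transition state lie on the way from the two molecules to that ring? The transition state lies at 22% of the stretch of the path in which the bonds change. How high is the barrier to that point? The calculation gives a barrier of 7.2 kcal/mol in electronic energy above the complex of the two partners at B3LYP-D3(BJ)/def2-SVP in the gas phase. Beside it stands a barrier of 9.3 kcal/mol in electronic energy above the complex of the two partners at ωB97M-V/def2-TZVP//B3LYP-D3(BJ)/def2-SVP in the gas phase. How far have the bond changes come at the saddle point? Judged by how far the bond changes have come at the transition state, 15% on average (under 40% early, over 60% late), the transition state is early; the per cent of the stretch says where it lies on the way, which is another measure. Which of the two new bonds has come further there? N6-C9 and C1-C2 are about equally far along at the transition state.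

The pairs to look at along the path are C1 with C2 and N6 with C9. At 25% of the stretch of the path in which the bonds change the electronic energy at B3LYP-D3(BJ)/def2-SVP in the gas phase is 7.1 kcal/mol above the complex of the two partners, with C1-C2 at 2.38 Å (bond order 0.23), N6-C9 at 2.29 Å (0.24).

Do C1-C2 and N6-C9 change one after the other, or together? Along the path N6-C9 and C1-C2 change together. Along the path the bonds change in one stage.

The atoms to read once more are C1, C2, N6 and C9. At 100% of the stretch of the path in which the bonds change the electronic energy at B3LYP-D3(BJ)/def2-SVP in the gas phase is 85.7 kcal/mol below the complex of the two partners, with C1-C2 at 1.49 Å (bond order 1.22), N6-C9 at 1.40 Å (1.20). At 100% of that stretch the path is not yet at its end: the energy there lies 21.4 kcal/mol above the minimum at the product end of the path. The step as a whole comes with a -107.1 kcal/mol reaction energy in electronic energy between the minima at the two ends of the path at B3LYP-D3(BJ)/def2-SVP in the gas phase.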